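The forecaster could see the two structures, the bonds that change, the level and the medium, and it saw no number of the calculation. The reaction as drawn is `C[N+:3](=[CH2:2])[CH2-:8].CC(=O)N[CH:9]=[CH2:5]>>CC(=O)N[C@@H:9]1[CH2:8][N:3](C)[CH2:2][CH2:5]1`.

As drawn, from left to right, this step is a 1,3-dipolar cycloaddition of an azomethine ylide to an alkene.

Partner A is `[CH2:2]=[N+:3]([CH2-:8])C`, which bears C2, N3 and C8, and partner B is `[CH2:5]=[CH:9]NC(C)=O`, which bears C5 and C9. In partner A, C2 is drawn double-bonded to N3, which bears a methyl group and a formal positive charge, and C8 bears a formal negative charge. Partner B carries an acetamido group on C9, and C5 is its methylene end. Two bonds form, C2-C5 and C8-C9, and they close a five-membered ring of C2, N3, C8, C9 and C5. C2-N3 drops to a single bond, and so does C5-C9.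

What height of barrier can be reasoned from these structures alone? The forecaster reasoned that a dipole with only a methyl group on nitrogen and no stabilising substituent on C2 or C8 would be high-lying and very reactive. Its filled orbital should then dominate the interaction with the empty orbital of partner B. The forecaster argued that the nitrogen lone pair of partner B would push electron density onto C5 and raise that empty orbital. That mismatch should leave the pairing poorly activated, but the dipole should need little distortion to reach the transition state. The forecaster judged the barrier by weighing these two considerations.

Would the two new bonds come in evenly? The forecaster mistakenly pictured the nitrogen lone pair building up electron density on C9 that would repel the incoming end of the dipole, though in an enamide that density builds up on the far carbon, here C5. It expected C2-C5 to be shorter and further along at the transition state, with C8-C9 noticeably longer.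

And where on the path would the transition state lie? The forecaster expected an early transition state because it judged the dipole unstabilised and the reaction strongly exergonic. Both new bonds should still be long at that point.

The energy comes next. What follows is free energy (low modes after Grimme, 1 M) at ωB97M-V/def2-TZVP on geometries from B3LYP-D3(BJ)/def2-SVP in the gas phase, with each barrier counted from the separated molecules, wherever nothing else is named. Between the two sides of the drawn reaction lies a reaction energy of -54.3 kcal/mol in free energy (low modes after Grimme, 1 M) between the separate, relaxed molecules of the two sides at ωB97M-V/def2-TZVP//B3LYP-D3(BJ)/def2-SVP in the gas phase. For the climb itself, one set of structures, the saddle point and the minima on both sides as optimised at B3LYP-D3(BJ)/def2-SVP, gives a barrier in free energy (low modes after Grimme, 1 M) above the separated molecules in the gas phase of 12.2 kcal/mol at B3LYP-D3(BJ)/def2-SVP, 11.2 kcal/mol at B3LYP-D3(BJ)/6-31G(d), 14.2 kcal/mol at M06-2X/6-311+G(d,p), 15.6 kcal/mol at M06-2X/def2-TZVP and 15.7 kcal/mol at ωB97M-V/def2-TZVP. The blind forecast of 23.0 kcal/mol for the barrier in free energy (low modes after Grimme, 1 M) above the separated molecules at ωB97M-V/def2-TZVP//B3LYP-D3(BJ)/def2-SVP in the gas phase proved 7.3 kcal/mol too high.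

What does a continuum around the molecules do to the climb? With the first of two media, at B3LYP-D3(BJ)/def2-SVP, in electronic energy, the SMD (solvation model based on density) continuum model of acetonitrile in place of the gas phase raises the barrier, counted from the separated molecules, by 1.8 kcal/mol. With the second, at B3LYP-D3(BJ)/def2-SVP, in electronic energy, the SMD (solvation model based on density) continuum model of toluene in place of the gas phase moves the barrier, counted from the separated molecules, by 0.8 kcal/mol: the two values count as about the same.

Now the geometry of the saddle point, which is endo, with the reacting atoms in a ring of five atoms. The computed structure has a single imaginary frequency of 340i cm-1, and of the stretching of the two forming bonds in the imaginary mode, C2-C5 makes up 56%. How long are the new bonds at this point? The optimised structure has a C2-C5 distance of 2.40 Å at the transition state. The forecast of 2.22 Å for C2-C5 proved 0.18 Å too short. The other new bond comes in with a C8-C9 distance of 2.48 Å. The forecast of 2.45 Å for C8-C9 proved 0.03 Å too short, which counts as a hit. Side by side, C8-C9 at the transition state, 2.48 Å, is longer than C2-C5, 2.40 Å. For scale, the path ends with a C2-C5 distance of 1.55 Å at the product end of the path and a C8-C9 distance of 1.57 Å.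

How much charge has moved by the saddle point? The charges are IAO charges and the bond orders are of Wiberg's kind, in the IAO basis, at B3LYP-D3(BJ)/def2-SVP. Partner A has given up 0.13 e of charge at the transition state, and partner B has taken up 0.13 e of charge at the transition state. At one of the reacting carbons, the path opens with a charge of -0.43 e on C2 at the reactant end of the path and arrives at a charge of -0.28 e on C2 at the transition state.

The last question is how far the bonds have come. The two new bonds carry C2-C5 with a bond order of 0.29 and C8-C9 with a bond order of 0.26. In the same structure, the old bonds of the two partners stand as C2-N3 with a bond order of 1.34, N3-C8 with a bond order of 1.31 and C5-C9 with a bond order of 1.59. Measured against the whole path, C2-C5 has made 30% of its change in bond order, and C8-C9 has made 27% of its change in bond order. The two forming bonds have made 28% of their change in bond order on average. As for the look of the saddle point, the blind forecast that the transition state would be early holds: this is an early transition state.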